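Which bonds have to be made and broken in `[H]/N=[CH:5]/[C@@H:9](O)[CH2:6][NH:4]C>>O[CH:9]=[CH2:6].[H]/N=[CH:5]/[NH:4]C`? N4-C5 forms. C9-C5 breaks, and C6-N4 breaks in the same step. C9-C6 rises to a double bond.

What do the drawn structures say about the atoms involved? In the reactant, C5 carries a double bond to a nitrogen that bears a hydrogen, and it is joined to C9. C9 carries the hydroxyl group and is joined to C6. C6 is joined to N4, and N4 carries a methyl group. The chain therefore runs C5, C9, C6, N4, and its two end atoms are the pair that become bonded. One molecule gives two. C9 and C6 make up one product, with the hydroxyl group still on C9. C5 and N4 stand in the other, where C5 keeps its double bond to the nitrogen.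

What shape does the step have at its saddle point? In the transition state the reacting atoms form a ring of four atoms. This saddle point and the minima on both sides were optimised at B3LYP-D3(BJ)/def2-SVP in the gas phase, and every other level here is a single point on those geometries.

How high is the barrier, and how far does the number differ from level to level? What energy separates the two ends of the path? The level is B3LYP-D3(BJ)/def2-SVP in the gas phase and the energies are given in electronic energy, unless something else is named; a barrier is counted from the minimum at the reactant end of the path.

The shifts come first. What part does the dispersion term play, with B3LYP/def2-SVP as the level that lacks it? At B3LYP-D3(BJ)/def2-SVP, in electronic energy, the D3(BJ) dispersion term moves the barrier, counted from the minimum at the reactant end of the path, by 0.3 kcal/mol, which counts as about the same.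

And what of M06-2X/def2-TZVP? Going from B3LYP-D3(BJ)/def2-SVP to M06-2X/def2-TZVP//B3LYP-D3(BJ)/def2-SVP, in electronic energy in the gas phase, raises the barrier, counted from the minimum at the reactant end of the path, by 4.5 kcal/mol.

Now the barriers themselves, in the same order of levels. In the calculation, the barrier in electronic energy above the minimum at the reactant end of the path in the gas phase, always with the saddle point and the minima on both sides as optimised at B3LYP-D3(BJ)/def2-SVP, comes to 64.9 kcal/mol at B3LYP-D3(BJ)/def2-SVP, 65.2 kcal/mol at B3LYP/def2-SVP and 69.4 kcal/mol at M06-2X/def2-TZVP.

That leaves the two ends of the path. The step has a -5.9 kcal/mol reaction energy in electronic energy between the minima at the two ends of the path at B3LYP-D3(BJ)/def2-SVP in the gas phase. Next comes a -8.4 kcal/mol reaction energy in electronic energy between the minima at the two ends of the path at B3LYP/def2-SVP//B3LYP-D3(BJ)/def2-SVP in the gas phase. The third value is a -1.1 kcal/mol reaction energy in electronic energy between the minima at the two ends of the path at M06-2X/def2-TZVP//B3LYP-D3(BJ)/def2-SVP in the gas phase.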